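`CC(=O)[N-:3]/[N+:5](C)=[N:1]/C.C/[CH:9]=[CH:2]/CC#N>>CC(=O)[N:3]1[N:5](C)[N:1](C)[C@H:9](C)[C@H:2]1CC#N` and `CC(=O)[N-:3]/[N+:5](C)=[N:1]/C.CO/[CH:2]=[CH:9]/C>>CO[C@H:2]1[N:3](C(C)=O)[N:5](C)[N:1](C)[C@@H:9]1C`

The pair shown is made of two reactions of a single class: each time, from left to right as drawn, a 1,3-dipolar cycloaddition of an azimine to an alkene.

Same in both: the azimine on the left, a chain N3-N5-N1 drawn with a negative charge on N3, a positive charge on N5 and a double bond between N5 and N1. N3 carries the acetyl group; N5 and N1 carry a methyl each. The second left-hand molecule is an alkene each time, with its double bond between C9 and C2 and a methyl on C9. Each right-hand side is one neutral molecule, a saturated ring of five atoms running N3, N5, N1, C9, C2. New on the right: N1-C9 and N3-C2, two bonds that form. No connection between two atoms is gone. N1-N5 drops to a single bond, C9-C2 drops to a single bond, and the charges on N3 and N5 have disappeared. The one changed group sits on C2, an atom whose bonds change: on the alkene carbon on the left, on the ring carbon bonded to N3 and C9 on the right. In the cyanomethyl member, the group's methylene is bonded directly to C2, and the cyano group stands beyond that methylene. In the methoxy member, the group's oxygen is bonded directly to C2, and its methyl stands beyond that oxygen.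

One definition serves both members: right-hand side less left-hand side, taken between the separate, relaxed molecules of the two sides; structures are not part of the comparison: reactants and products are those optimised at B3LYP-D3(BJ)/def2-SVP for both levels; what is compared throughout is the electronic reaction energy in the gas phase; reaction energies are ranked with their signs, the more negative being the lower, and not ranked at 1.0 kcal/mol or less apart.

The cyanomethyl member has a reaction energy of -46.9 kcal/mol at M06-2X/def2-TZVP, the methoxy member one of -51.4 kcal/mol: the methoxy member is lower in reaction energy by 4.5 kcal/mol.

The cyanomethyl member's reaction energy at ωB97M-V/def2-TZVP amounts to -49.3 kcal/mol, the methoxy member's to -53.8 kcal/mol: a difference of 4.5 kcal/mol, and the methoxy member lies lower.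

On paper, the methoxy member's reaction forwards and the cyanomethyl member's backwards add up to an exchange, whose energy is the methoxy member's reaction energy less the cyanomethyl member's.

The step from M06-2X/def2-TZVP to ωB97M-V/def2-TZVP changes the reaction energy of the cyanomethyl member by -2.4 kcal/mol and that of the methoxy member by -2.4 kcal/mol: the difference stays at -4.5 kcal/mol, the same to the tenth.

In this class, where 300 pairs of 222 reactions are counted, the median shift of a reaction energy is 2.0 kcal/mol in size, the median change of a difference 0.4 kcal/mol; eight in ten differences change by 0.7 kcal/mol or less; a lower member can be named at M06-2X/def2-TZVP in 226 pairs: at ωB97M-V/def2-TZVP the same member is lower in 219, the other in none, and the call is too close in 7; this pair was itself counted for the class.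

For a pair of the class that was not counted, the difference at M06-2X/def2-TZVP is kept as the estimate at ωB97M-V/def2-TZVP, with 0.7 kcal/mol either way covering eight cases out of ten; of the 226 ranked pairs the ranking survives in 219; one reaction energy alone shifts by 2.0 kcal/mol in the median, at least double the 0.4 kcal/mol of a difference; the counts compare one setting with the other and give no verdict on either level.

In this pair the difference is the same to the tenth at both settings, within the rule's 0.7 kcal/mol; the methoxy member stays the lower member, at M06-2X/def2-TZVP and at ωB97M-V/def2-TZVP.

How often such an estimate holds was counted on some computed cases of the class; for further cases it may hold less often.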